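On the board we need two new bonds, in `O=[C:1]=[C:3](Cl)Cl.CC(C)(C1CC1)[C:9]#[CH:7]>>CC(C)(C1CC1)[C:9]1=[CH:7][C:3](Cl)(Cl)[C:1]1=O`: C3-C7 and C1-C9.

As drawn, from left to right, this step is a [2+2] cycloaddition of a ketene with an alkyne to a cyclobutenone.

Partner A is `O=[C:1]=[C:3](Cl)Cl`, which bears C1 and C3, and partner B is `[CH:7]#[C:9]C(C)(C)C1CC1`, which bears C7 and C9.

The drawing fixes which end meets which: C1 joins C9, and C3 joins C7. Now let us look at what sits on those four carbons. C1 carries the oxygen and stands between that oxygen and C3, and C3 carries both chlorines. C7 carries a hydrogen, and C9 carries a quaternary carbon with two methyl groups and a cyclopropyl ring on it. No bond has to break outright, yet C3-C1 drops to a single bond, and C9-C7 goes from a triple bond in the drawing to a double bond in the product. The product is a four-membered ring with the carbonyl group inside it.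

We will want numbers for bonds and atoms, and charges are IAO charges and bond orders are Wiberg bond orders in the IAO basis, at B3LYP-D3(BJ)/def2-SVP. Here are our open questions. How long is each new bond at the saddle point, and which of the two has come further? Which partner gives up electrons? What does it cost to bend each partner into shape? How high is the climb, and where does the step end?

Let us take these in turn, beginning with the geometry. The saddle point shows C3-C7 at 2.77 Å and C1-C9 at 1.70 Å at the transition state. C1-C9 is further along than C3-C7 at the transition state, because the bond order of C3-C7 at the transition state, 0.15, is smaller than that of C1-C9, 0.57. Where does that place the saddle point between reactant and product? The two forming bonds have made 36% of their change in bond order on average at the transition state, and the transition state is early.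

Now the electrons. Which way do they move between the partners? Partner B has given up 0.28 e of charge at the transition state, and partner A has taken up 0.28 e of charge at the transition state. Energies enter from here on, and what follows is free energy (low modes after Grimme, 1 M) at ωB97M-V/def2-TZVP on geometries from B3LYP-D3(BJ)/def2-SVP in the gas phase, with each barrier counted from the separated molecules, wherever nothing else is named. Between the frontier orbitals of the two partners, the gap from the HOMO of partner A to the LUMO of partner B at B3LYP-D3(BJ)/def2-SVP, 7.8 eV, is larger than the gap from the HOMO of partner B to the LUMO of partner A at B3LYP-D3(BJ)/def2-SVP, 4.6 eV.

Next comes the price of bending each partner into its shape at the saddle point. In the calculation, the electronic distortion energy of partner B at B3LYP-D3(BJ)/def2-SVP in the gas phase, 10.2 kcal/mol, is smaller than that of partner A, 29.7 kcal/mol. The bending has its counterweight in the contact between the partners: the 29.7 kcal/mol of electronic energy to distort partner A, the 10.2 kcal/mol of electronic energy to distort partner B and the electronic interaction energy of -29.2 kcal/mol between them add up to the barrier of 10.7 kcal/mol in electronic energy above the separated molecules at B3LYP-D3(BJ)/def2-SVP in the gas phase.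

For the climb itself, the calculation gives a barrier of 30.7 kcal/mol at ωB97M-V/def2-TZVP//B3LYP-D3(BJ)/def2-SVP in the gas phase, in free energy (low modes after Grimme, 1 M), above the separated molecules. The step closes with a -40.0 kcal/mol reaction energy at ωB97M-V/def2-TZVP//B3LYP-D3(BJ)/def2-SVP in the gas phase, in free energy (low modes after Grimme, 1 M), between the separate, relaxed molecules of the two sides.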